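`O=[S:5]1(=O)[CH2:2][CH:7]=[CH:1][CH:3]=[C:10](c2cccc(Cl)c2)[CH2:6]1`

C2-S5 and C6-S5 are the bonds to watch in the reaction `O=[S:5]1(=O)[CH2:2][CH:7]=[CH:1][CH:3]=[C:10](c2cccc(Cl)c2)[CH2:6]1>>O=[S:5]=O.Clc1cccc([C:10](/[CH:3]=[CH:1]\[CH:7]=[CH2:2])=[CH2:6])c1`.

The step drawn here, read from left to right, is a cheletropic loss of sulfur dioxide from a 2,7-dihydrothiepine 1,1-dioxide to a hexa-1,3,5-triene whose middle double bond is cis along the chain.

What does the left side hold? It holds one molecule, a seven-membered ring built from one sulfur and six carbons. S5 stands in that ring between two methylene carbons, C2 and C6, and bears two doubly bonded oxygens.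

What sits at the carbon ends of the two bonds that break? C2 and C6 each carry two hydrogens. The carbon neighbour of C2 is C7, which bears one hydrogen. The carbon neighbour of C6 is C10, which bears no hydrogen; its substituent is a phenyl ring with a chlorine meta to the point of attachment.

What stands on the right side? Two separate molecules stand there. One is sulfur dioxide, S5 with its two oxygens and bonded to no carbon. The other is an open chain of six carbons, running C2, C7, C1, C3, C10, C6, with a methylene end at C2, a methylene end at C6, and the chlorophenyl ring on C10.

Which bonds are new on the product side? Between atoms that stand apart on the left side, none appears, because the neighbours in the chain are neighbours in the ring as well. C2-C7, C1-C3 and C10-C6 are single bonds in the ring, and each rises to a double bond. C7-C1 and C3-C10 are double bonds in the ring, and each drops to a single bond.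

The two levels differ in how the energy is computed, not in the structures: the geometries are those of B3LYP-D3(BJ)/def2-SVP; by reaction energy is meant the difference between the separate, relaxed molecules of the two sides; the energies are electronic, in the gas phase. This step's reaction energy is 17.1 kcal/mol at B3LYP-D3(BJ)/def2-SVP and 23.4 kcal/mol at ωB97M-V/def2-TZVP; that is a shift of +6.3 kcal/mol. For this class (137 counted steps), shifts run from +5.3 kcal/mol to +8.6 kcal/mol in eight cases of ten, with a median of +7.2 kcal/mol; among those counted, this step lies inside that span. For a further step in this class, add 7.2 kcal/mol to the value at B3LYP-D3(BJ)/def2-SVP, and the result estimates that step's reaction energy at ωB97M-V/def2-TZVP, allowing 1.9 kcal/mol, as far as that span reaches from the median; what the margin covers is the shift's spread among the counted steps, not the error of either level. This step by the rule: 17.1 kcal/mol plus 7.2 kcal/mol comes to 24.3 kcal/mol; the value computed at ωB97M-V/def2-TZVP is 23.4 kcal/mol; the two values lie 0.9 kcal/mol apart, inside the margin.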